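`O=[C:2]([N:4]=[N+:9]=[N-:7])[CH2:6]Cl`

Reading the drawing: the carbonyl carbon C2 carries an azide chain through N4, and on its other side stands the methylene carbon C6, which bears the chlorine. The step as drawn: `O=[C:2]([N:4]=[N+:9]=[N-:7])[CH2:6]Cl>>[N:7]#[N:9].O=[C:2]=[N:4][CH2:6]Cl`. As drawn, from left to right, this step is a Curtius rearrangement.

The left side is one molecule, chloroacetyl azide, whose azide chain runs N4, N9, N7, with a formal plus on N9 and a formal minus on N7. The right side is two molecules: dinitrogen, made of N7 and N9, and chloromethyl isocyanate, in which N4 stands between C2 and C6. Neither product carries a formal charge. C6-N4 is the new bond. C6-C2 breaks, and N4-N9 breaks. C2-N4 rises to a double bond, and C2 ends up with two double bonds, one to oxygen and one to N4. N9-N7 rises to a triple bond.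

The class is one in which one molecule becomes two; the two reaction energies told here are taken between the separate, relaxed molecules of the two sides, as the product side's energy less the reactant side's; the level is B3LYP-D3(BJ)/def2-SVP in the gas phase, for geometries and harmonic frequencies too; 298.15 K, every species an ideal gas at 1 atm. The correction of this step is -12.9 kcal/mol: its reaction energy is -46.7 kcal/mol in electronic energy and -59.6 kcal/mol in free energy. One molecule ends as two, so vibration has turned into free motion: the entropy term alone comes to -11.5 kcal/mol; the rest of the correction, -1.4 kcal/mol, is zero-point energy and thermal enthalpy. For the 8,144 computed steps of whatever class in which one molecule becomes two, the largest with 24 non-hydrogen atoms, -15.1 kcal/mol is the median correction, and from -17.1 kcal/mol to -13.3 kcal/mol lie four in five; for a step whose class is not counted, that gives: electronic reaction energy less 15.1 kcal/mol, margin 2.0 kcal/mol. The margin is too narrow for some kinds of splitting, though, which take off about 18 kcal/mol. For the 224 steps counted in this class alone the correction has a median of -12.7 kcal/mol and spans -13.3 kcal/mol to -12.0 kcal/mol in four cases of five; the step told here stands inside that range. The reaction energy in free energy of a further step of this class is estimated by its electronic reaction energy less 12.7 kcal/mol, the margin being 0.7 kcal/mol (how far that range reaches from its median); the two margins come from how far the corrections scatter; the error of the level itself is in neither. Worked on this step, the rule by the count of molecules gives -61.8 kcal/mol; computed: -59.6 kcal/mol; 2.2 kcal/mol apart, outside the count's margin of 2.0 kcal/mol. The class's rule yields -46.7 kcal/mol less 12.7 kcal/mol, that is -59.4 kcal/mol, and leaves 0.2 kcal/mol to the computed -59.6 kcal/mol: inside the class's margin of 0.7 kcal/mol; the nearer estimate is the class's. On the same geometries the more reliable ωB97M-V/def2-TZVP gives this step an electronic reaction energy of -55.2 kcal/mol.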